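`C=CC[N:5]=[N+:2]=[N-:9].COB(OC)[C:7]#[CH:6]`

The ring of reacting atoms at the saddle point has five atoms, N5, N2, N9, C7 and C6, and all five stand labelled in the reaction as drawn: `C=CC[N:5]=[N+:2]=[N-:9].COB(OC)[C:7]#[CH:6]>>C=CC[n:5]1[n:2][n:9][c:7](B(OC)OC)[cH:6]1`. As drawn, from left to right, this step is a 1,3-dipolar cycloaddition of an azide to an alkyne.

Which molecule brings which atoms? The azide `C=CC[N:5]=[N+:2]=[N-:9]` brings a chain of three nitrogens, N5, N2 and N9. As drawn, N2 in the middle carries a formal positive charge, N9 at the open end carries a formal negative charge, and N5 is the one nitrogen bonded to carbon. The alkyne `[CH:6]#[C:7]B(OC)OC` brings the two carbons of its triple bond, C6 and C7.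

Which bonds are new? Two bonds form, N5-C6 and N9-C7, each between an end of the nitrogen chain and a carbon of the triple bond. N5-C6 joins the substituted nitrogen to the carbon that bears hydrogen. N9-C7 joins the open end of the chain to the carbon that bears boron.

And the bonds already there? The atoms stay joined along N5-N2, N2-N9 and C6-C7, and the order of each of these three bonds goes down from the reactants to the product. No atom leaves either molecule: everything in the two reactants is found again in the one product.

What is that product? The molecule `C=CC[n:5]1[cH:6][c:7](B(OC)OC)[n:9][n:2]1` is a triazole. Going round it, one passes N5, N2, N9, C7 and C6, and then comes back to N5.

What stands on the reacting atoms? N5 bears an allyl group: a methylene group sits directly on the nitrogen, and next to it stands a carbon-carbon double bond, drawn unchanged on both sides of the reaction. N2 and N9 bear no group at all. C7 bears a boron atom, and that boron carries two methoxy groups. C6 bears one hydrogen. In the product C6 stands between N5 and C7, so the allyl group and the boron group sit on the two atoms on either side of the carbon that bears hydrogen.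

How far have N5-C6 and N9-C7 come at the saddle point?

Energies are electronic, at B3LYP-D3(BJ)/def2-SVP in the gas phase, counted from the complex of the two partners; how far a bond has come means the share made of its change in Wiberg bond order between the path's two ends. The barrier comes to 16.9 kcal/mol, the reaction energy to -66.5 kcal/mol. At the saddle point N5-C6 measures 2.05 Å (bond order 0.35) and N9-C7 measures 2.32 Å (bond order 0.26).

On the mean the two forming bonds have come 23% of their way at the saddle point; the 145 steps of its class computed alike show a median of 22%, eight of ten between 21% and 24%: this step lies at the upper edge of that span, within a point of its end. These steps split at their median reaction energy, -66.6 kcal/mol: the more downhill half has its saddle points at a median of 21%, the other half at 22%: within a point of each other: in this class the two halves do not part; this step is of the less downhill half. Its class beside two others computed alike, in the order of their median reaction energies; each gives that median and the median of how far the bonds have come at the saddle points: this step's own class, 145 steps: -66.6 kcal/mol, 22%; 342 steps of the kind a [2+2] cycloaddition of a ketene with a carbonyl compound to a beta-lactone: -30.7 kcal/mol, 34%; 632 steps of the kind an electrocyclic ring opening of a cyclobutenone to a vinylketene: -1.5 kcal/mol, 59%. In this step's class the bonds have come within 2 points of the class's median in eight of ten or more of the steps: so much to allow for on a next step of the class.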